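In the drawing `C[C:1](C)=[CH:5][CH2:8][O:4][S@@:2](C)=O>>C[C:1](C)([CH:5]=[CH2:8])[S@:2](C)(=O)=[O:4]` you see two methyl groups on C1 and one methyl group on S2. As drawn, from left to right, this step is a [2,3] rearrangement of an allyl sulfinate to an allyl sulfone. What is the molecule on the left? C1 is an alkene carbon, joined by its double bond to C5, and C5 carries one hydrogen. C5 is bonded to the methylene carbon C8, and C8 is bonded to O4. O4 links this chain to S2, which also carries one doubly bonded oxygen. And the molecule on the right? S2 there bears two doubly bonded oxygens, O4 among them, and C1 carries a vinyl group made of C5 and C8. Which bonds are new, and which are gone? You can read it straight from the two sides: C1-S2 forms and C8-O4 breaks. C1-C5 drops to a single bond, C5-C8 rises to a double bond, and O4-S2 rises to a double bond. Each reaction energy is taken between the reactant and the product, each at its lowest located minimum; the energies are electronic, in the gas phase; the geometries come from B3LYP-D3(BJ)/def2-SVP and stay the same at both levels. This step's reaction energy reads -8.9 kcal/mol at M06-2X/def2-TZVP and -10.8 kcal/mol at ωB97M-V/def2-TZVP, a shift of -1.9 kcal/mol. Over 97 counted steps of this class, shifts run from -2.4 kcal/mol to -1.8 kcal/mol in eight cases of ten, with a median of -2.1 kcal/mol; this step is among those counted and lies inside that span. With a further step of this class in hand, take 2.1 kcal/mol off the value at M06-2X/def2-TZVP, and the result estimates its reaction energy at ωB97M-V/def2-TZVP, usually to within 0.3 kcal/mol, that span's farthest reach from its median; it is the shift's spread that the margin measures: how near either level comes to the true value is another matter. Applied to this step, the rule turns -8.9 kcal/mol into -11.0 kcal/mol (less 2.1 kcal/mol); the value computed at ωB97M-V/def2-TZVP is -10.8 kcal/mol, a gap of 0.2 kcal/mol, inside the margin.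

How often such an estimate holds was counted on some computed cases of the class; for further cases it may hold less often.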